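The reactant `C[c:5]1[n:4][n:1](C2CCCC2)[c:6](=O)[o:3]1` carries a methyl group on C5 and a cyclopentyl group on N1, and C6 bears an exocyclic carbonyl oxygen. Its ring has five members, C5, N4, N1, C6 and O3, with O3 bonded to both C5 and C6. N4 and O3 carry no substituent. The carbonyl group therefore stands next to the nitrogen that bears the cyclopentyl group, and the methyl group stands on the carbon between N4 and O3. N1 has three neighbours: N4, C6 and a carbon of the cyclopentyl group. C5 also has three: the methyl carbon, N4 and O3. As drawn, the reactant has no formal charges. The whole change reads `C[c:5]1[n:4][n:1](C2CCCC2)[c:6](=O)[o:3]1>>C[C:5]#[N+:4][N-:1]C1CCCC1.O=[C:6]=[O:3]`. The step drawn here, read from left to right, is a loss of carbon dioxide from a 1,3,4-oxadiazol-2(3H)-one to a nitrile imine.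

Two bonds of the ring break, C5-O3 and N1-C6. These two bonds share no atom, and with both gone the ring falls into two parts. One part holds C5, N4 and N1 with the methyl and cyclopentyl groups. The other holds C6, O3 and the carbonyl oxygen. No bond forms between atoms that were apart in the reactant, and one molecule gives two. The second part is `O=[C:6]=[O:3]`: C6-O3 rises to a double bond, and C6 ends with two double bonds, one to each oxygen. The first part is `C[C:5]#[N+:4][N-:1]C1CCCC1`, drawn with C5-N4 as a triple bond. In this product, N4 carries a formal positive charge and N1 a formal negative charge, while the molecule as a whole stays neutral. N4 is bonded to C5 and to N1 on both sides of the arrow. The methyl group stays on C5, the cyclopentyl group stays on N1, and every hydrogen stays on its carbon. The two groups on the reacting atoms thus pass unchanged into the product, at the two ends of the chain of three labelled atoms. Where on the path from reactant to products does the saddle point lie for the two breaking bonds?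

At B3LYP-D3(BJ)/def2-SVP in the gas phase: electronic energies, counted from the minimum at the reactant end of the path; a bond's progress is the share made of its change in Wiberg bond order between the path's two ends. 55.3 kcal/mol up to the saddle point, +44.8 kcal/mol from end to end of the path. The saddle point in numbers: C5-O3 2.50 Å (bond order 0.10) and N1-C6 1.67 Å (bond order 0.61). There the two breaking bonds have come 70% of their way on the mean; in its class, 44 steps computed alike, the median is 70% and eight of ten lie between 68% and 70%: this step lies at the upper edge of that span, within a point of its end. Halved at the median of their reaction energies, +37.1 kcal/mol, these steps show a median of 70% at the saddle points of the less uphill half and of 70% in the other half: within a point of each other: in this class the two halves do not part; this step is of the more uphill half. Beside two other classes computed alike, from the most downhill on, each with its median reaction energy and the median of how far the bonds have come at its saddle points: a diimide reduction of an alkene, 229 steps: -71.4 kcal/mol, 21%; a rearrangement of an isocyanide to a nitrile, 195 steps: -19.3 kcal/mol, 61%; this step's class, 44 steps: +37.1 kcal/mol, 70%. Of every 100 steps of this step's class 98 have the bond in C5-O3's place further along at the saddle point, 0 the one in N1-C6's place, and in 2 the two are level or no call can be made; in this step C5-O3 is the further along. A next step of this step's class has 2 points to allow for around the class's median: eight of ten or more of its steps keep within that.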